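Which bonds have to be made and broken here? Take the labelled reaction: `CC(=O)[C:8]1=[CH:1][CH2:9]O[CH2:5]1>>CC(=O)[c:8]1[cH:1][cH:9]o[cH:5]1.[H][H]`. As drawn, from left to right, this step is a loss of dihydrogen from a five-membered ring (a 1,4-elimination across the ring). One bond has to form, H9-H5, and two have to break, H9-C9 and C5-H5.

What is the molecule on the left? It is a five-membered ring of four carbons and one oxygen: C8, C1, C9, C5 and the ring oxygen, which carries no label of its own. Walk round it and you meet C8 joined to C1 by the one carbon-carbon double bond of the ring, C1 joined to C9, C9 joined to the oxygen, the oxygen joined to C5, and C5 joined back to C8.

What sits on each of these atoms? C8 carries the acetyl group, a carbonyl carbon with a methyl group on it, and it bears no hydrogen. C1 bears one hydrogen. C9 and C5 are the two methylene carbons of the ring, with two hydrogens each: H9 is one of the pair on C9, H5 is one of the pair on C5, and the other hydrogen on each of these carbons has no label. The ring oxygen stands between C9 and C5, bonded to each of them.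

And the right-hand side? Two molecules stand there. One is dihydrogen, made of the atoms H9 and H5. The other is a furan with the acetyl group on C8. C9-C1 rises to a double bond, C8-C5 rises to a double bond, and C1-C8 drops to a single bond. The ring now holds two carbon-carbon double bonds, and C9 and C5 bear one hydrogen each.

Both barriers count from the reactant at its lowest located minimum, at B3LYP-D3(BJ)/def2-SVP, with geometries and harmonic frequencies of that level, as an ideal gas at 298.15 K and 1 atm; in this class one molecule passes through the saddle point. From electronic to Gibbs free energy a barrier adds three changes: zero-point energy, thermal enthalpy, and entropy times minus the temperature. In electronic energy 50.9 kcal/mol, in free energy 47.1 kcal/mol: this reaction's correction comes to -3.8 kcal/mol. 159 reactions of the class are counted: their median correction is -4.1 kcal/mol, and four of five run from -4.8 kcal/mol to -3.7 kcal/mol; here it lies inside that range. Taking 4.1 kcal/mol off the electronic barrier of each of these reactions gave the one in free energy to within 0.7 kcal/mol in at least four cases in five: the margin to keep. Here: 50.9 kcal/mol less 4.1 kcal/mol leaves 46.8 kcal/mol, against 47.1 kcal/mol computed: 0.3 kcal/mol apart, inside the margin.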